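Begin with the ring of atoms in which the bonds change: read the reaction as drawn, `C[CH:7]=[N+:2]=[N-:4].FC(F)(F)[C:9]#[N:5]>>C[C@H:7]1[N:2]=[N:4][N:5]=[C:9]1C(F)(F)F`, and find the five reacting atoms C7, N2, N4, N5 and C9, which form a ring at the saddle point. The step drawn here, read from left to right, is a 1,3-dipolar cycloaddition of a diazo compound to a nitrile.

What is the diazo partner? It is diazoethane, `C[CH:7]=[N+:2]=[N-:4]`, and you can read it as a chain of three atoms: C7, N2 and N4. C7 carries a methyl group and one hydrogen. N2, in the middle, bears the formal plus charge. N4, at the end of the chain, bears the formal minus charge and has no other neighbour. C7-N2 and N2-N4 are both drawn as double bonds.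

And the nitrile? It is trifluoroacetonitrile, `[N:5]#[C:9]C(F)(F)F`, with C9 and N5 joined by a triple bond. C9 carries the trifluoromethyl group, while N5 stands at the end of the molecule with no substituent. This partner has no formal charges.

Which bonds change? Two bonds form, and each joins an end of the chain to an end of the nitrile. C7-C9 forms between the two carbon atoms, and N4-N5 forms between the two nitrogen atoms. C7-N2 drops to a single bond, and C9-N5 drops to a double bond. N2-N4 stands as a double bond on both sides of the drawn arrow. Does any bond break? None does.

What do you have at the end? You have one neutral molecule with a new five-membered ring of two carbons and three nitrogens. C7 is now a stereocentre bearing its methyl group and its hydrogen, and C9 bears the trifluoromethyl group.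

Counted from the separated molecules; in this class two molecules meet at the saddle point; all at B3LYP-D3(BJ)/def2-SVP, geometries and harmonic frequencies too, as ideal gases at 298.15 K and 1 atm each. From electronic to Gibbs free energy a barrier adds three changes: zero-point energy, thermal enthalpy, and entropy times minus the temperature. 4.7 kcal/mol in electronic energy, 18.4 kcal/mol in free energy: a correction of +13.7 kcal/mol. Two molecules become one unit at the saddle point, so free motion turns into vibration: the entropy term alone comes to +12.9 kcal/mol. In the 47 reactions counted for this class the median correction is +13.9 kcal/mol, four in five from +12.7 kcal/mol to +14.6 kcal/mol; here it lies inside that range. A margin of 1.2 kcal/mol around the electronic barrier plus 13.9 kcal/mol took in at least four in five of these reactions: keep it for a further reaction. 4.7 kcal/mol plus 13.9 kcal/mol makes 18.6 kcal/mol; computed: 18.4 kcal/mol; the gap, 0.2 kcal/mol, lies inside the margin.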